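In `CC(C)(C)[C@@H:9]1[CH2:2][C:6](=O)[O:3]1>>CC(C)(C)[CH:9]=[O:3].O=[C:6]=[CH2:2]`, C2-C9 breaks, O3-C6 breaks, C2-C6 rises to a double bond and C9-O3 rises to a double bond. Those four bonds are the whole of the change.

Do any atoms that start apart end up bonded? None do: C2 and C6 are neighbours in the reactant, and so are C9 and O3.

What is the starting structure? It is a lactone with a four-membered ring, and the ring runs C9, C2, C6, O3 and back to C9. C9 carries the tert-butyl group and one hydrogen. C2 is a methylene group between C9 and C6. C6 is the carbonyl carbon, and its carbonyl oxygen stands outside the ring and bears no label. All four ring bonds take part in the change: two break and two rise to double bonds.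

Where does each ring atom end up? The two bonds that break lie opposite each other in the ring, so the ring opens into two fragments. The aldehyde `CC(C)(C)[CH:9]=[O:3]` holds C9 and O3, and the ketene `[CH2:2]=[C:6]=O` holds C2 and C6 with the carbonyl oxygen. One molecule goes in and two come out.

Does any hydrogen move? None does: C2 keeps its two hydrogens and C9 keeps its one.

What becomes of the stereocentre? C9 is the one stereocentre of the reactant. In the aldehyde, C9 carries a double bond to O3, so the stereocentre is gone. In the ketene, C6 bears two double bonds, one to C2 and one to its oxygen.

How high is the path from the lactone to these two fragments?

Energies are electronic, at B3LYP-D3(BJ)/def2-SVP; the barrier is counted from the minimum at the reactant end of the path; each number in a solvent rests on single points at the gas-phase geometries and is set against the gas phase; 0.5 kcal/mol or less counts as about the same. The calculation finds a barrier of 52.4 kcal/mol in the gas phase for this cleavage. The tert-butyl group stands on C9 on both sides of the arrow. The conductor-like model raises the barrier by 0.7 kcal/mol in acetonitrile and raises it by 0.4 kcal/mol in toluene: the second counts as about the same as in the gas phase. SMD raises the barrier by 1.0 kcal/mol in acetonitrile and raises it by 0.7 kcal/mol in toluene. Which of the two continuum models is used, the conductor-like one or SMD, moves the barrier by no more than 0.5 kcal/mol for either solvent.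

Which atoms does the charge count cover? Charges are IAO charges. The labelled atoms are C9, C2, C6 and O3, the ring atoms of the lactone as drawn, and at them C2-C9 breaks, O3-C6 breaks, C2-C6 rises to a double bond and C9-O3 rises to a double bond. Signs aside, the labelled atoms bear 0.22 e more charge at the transition state than at the reactant end of the path. Of every 100 steps computed alike whose labelled atoms bear over 0.10 e more charge, signs aside, at the transition state, acetonitrile in the conductor-like model lowers the barrier in 64, leaves it about the same in 20 and raises it in 16: this step is one of the 16 with the higher barrier; in SMD acetonitrile raises this step's barrier.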